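`C[C:3](Cl)=[C:9]=O.C1C[CH:2]=[CH:7]1`

Chlorine and a methyl group sit on C3 of the ketene `C[C:3](Cl)=[C:9]=O`, and C9 next to it bears the oxygen. The alkene `C1C[CH:2]=[CH:7]1` has one hydrogen on each of C2 and C7, its two alkene carbons, and these stand in a four-membered ring with two methylene groups. The right-hand side is one molecule, `C[C@:3]1(Cl)[C:9](=O)[C@@H:7]2CC[C@H:2]12`.

The step drawn here, read from left to right, is a [2+2] cycloaddition of a ketene with an alkene to a cyclobutanone.

Two bonds form, C3-C2 and C9-C7, and each joins a ketene carbon to an alkene carbon. C3-C9 drops to a single bond, and C7-C2 drops to a single bond too. The new four-membered ring runs through C3, C9, C7 and C2, and it shares the C7-C2 edge with the ring of the alkene. The ketone carbon C9 stands in that new ring between C3 and C7. In the product C3 bears no hydrogen, C7 and C2 bear one each, and the drawing fixes the configuration at all three of these carbons.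

Each reaction energy is the difference between the separate, relaxed molecules of the two sides: what the product side has, less what the reactant side has; everything here is at B3LYP-D3(BJ)/def2-SVP in the gas phase, the geometries and harmonic frequencies too; in this class two molecules become one; each species counts as an ideal gas at 1 atm, 298.15 K. The electronic reaction energy of this step, -39.1 kcal/mol, becomes -22.4 kcal/mol in free energy: the correction amounts to +16.7 kcal/mol. Two molecules end as one, so free motion has turned into vibration: the entropy term alone comes to +14.0 kcal/mol; the remaining +2.7 kcal/mol of the correction comes from zero-point energy and thermal enthalpy. Over 22,021 computed steps of every class in which two molecules become one (up to 28 non-hydrogen atoms), the correction has a median of +18.1 kcal/mol, and four in five lie between +16.1 kcal/mol and +19.7 kcal/mol; where no class is known, add 18.1 kcal/mol to the electronic reaction energy and keep a margin of 2.0 kcal/mol. That count is mostly of cycloadditions, though, and a whole class of any kind can lie outside its margin, often at about 15 kcal/mol. Narrowed to this class (85 counted steps) the median correction is +17.1 kcal/mol and four in five fall between +16.0 kcal/mol and +18.3 kcal/mol; this step lies inside that range. Knowing the class sharpens the estimate: add 17.1 kcal/mol to the electronic reaction energy of a further step to reach the one in free energy, margin 1.2 kcal/mol (how far that range reaches from its median); both margins are on the correction between the two kinds of energy, neither on the level's own error. For this step the coarser estimate is -21.0 kcal/mol, the computed value -22.4 kcal/mol: 1.4 kcal/mol away, inside the coarser rule's margin of 2.0 kcal/mol. By the class's rule the estimate is -39.1 kcal/mol plus 17.1 kcal/mol, or -22.0 kcal/mol: a gap of 0.4 kcal/mol to the computed -22.4 kcal/mol, inside that rule's margin of 1.2 kcal/mol; of the two the class's rule lands nearer.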